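The bonds to be made and broken are named by the atom labels of `CC(=O)[C:3]#[N+:4][O-:7].CC[C:6]#[CH:9]>>CC[c:6]1[c:3](C(C)=O)[n:4][o:7][cH:9]1`. As drawn, from left to right, this step is a 1,3-dipolar cycloaddition of a nitrile oxide to an alkyne. Two molecules stand on the left. One is acetyl nitrile oxide, in which C3 is triply bonded to N4, and N4, with a formal positive charge, is singly bonded to O7, with a formal negative charge. C3 bears an acetyl group as its one further substituent. The other is a terminal alkyne of four carbons: C6 and C9 are joined by a triple bond, C6 bears an ethyl group, and C9 bears a hydrogen atom. One molecule stands on the right, an isoxazole, a neutral five-membered ring that runs O7, N4, C3, C6, C9 and closes from C9 back to O7. Two bonds are new on the product side: C3-C6 joins the acetyl-bearing carbon to the ethyl-bearing carbon, and O7-C9 joins the oxygen to the hydrogen-bearing carbon. The carbon-nitrogen and carbon-carbon triple bonds of the left side are gone, and each of these atom pairs stands in the product as a bond of the ring. The comparison is of electronic energies in the gas phase; the geometries come from B3LYP-D3(BJ)/def2-SVP and stay the same at both levels; each reaction energy is taken between the separate, relaxed molecules of the two sides. The reaction energy of this step is -82.9 kcal/mol at M06-2X/def2-TZVP, -86.8 kcal/mol at ωB97M-V/def2-TZVP: a shift of -3.9 kcal/mol. Over 231 counted steps of this class, the shift has a median of -4.8 kcal/mol, eight of ten from -5.4 kcal/mol to -3.9 kcal/mol; among those counted, this step lies at the upper end of that span. Given a further step of the class, the reaction energy at ωB97M-V/def2-TZVP is estimated as the one at M06-2X/def2-TZVP less 4.8 kcal/mol, allowing 0.9 kcal/mol, as far as that span reaches from the median; the margin is on the shift between the two levels alone, not on how accurate either level is. Applied to this step, the rule turns -82.9 kcal/mol into -87.7 kcal/mol (less 4.8 kcal/mol), against -86.8 kcal/mol at ωB97M-V/def2-TZVP, 0.9 kcal/mol away, inside the margin.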